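What can be read off the drawing alone? In the reactant `C[O:6][C@@:7](C)(O)[C@H:5](C)[OH:9]`, C7 carries the methoxy oxygen O6, a methyl group and a hydroxyl group, and it is bonded to C5. C5 carries a hydrogen, a methyl group and the hydroxyl oxygen O9. In the product `C[O:6][C@H:5](C)[C:7](C)(O)[OH:9]`, the two oxygens have changed places. Four bonds are involved: C7-O9 forms, C5-O6 forms, C7-O6 breaks, C5-O9 breaks. No bond to hydrogen changes. The reacting atoms C5, O6, C7 and O9 make a ring of four atoms at the saddle point.

What would one guess without a computer? The forecaster reasoned that two carbon-oxygen bonds are loosened while the two new ones are only partly made. It reasoned that the bridging oxygens must carry negative charge while both carbons become poor in electrons, with poor overlap in the small ring, so the barrier should be far above ordinary values. The forecaster thought that the hydroxyl group kept on C7 and the methyl group on C5 should soften that cost somewhat. The forecaster argued that C7, tertiary and holding a donating hydroxyl group, should let go of O6 to a greater degree than C5 has taken it up. It expected the breaking distance nonetheless to be the shorter of the two.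

Whose numbers can test this, and of what kind are they? The RGD1 data set reports no path followed from this saddle point at a DFT level; it assigned the saddle point to this reaction with a trained classifier. The saddle point and the energies are the set's: electronic energies at B3LYP-D3/TZVP in the gas phase, each side as the set optimised it. Ours, at B3LYP-D3(BJ)/def2-SVP on the set's geometries, are the bond orders (Wiberg, IAO basis) and the IAO charges.

How long are the four contacts? The calculation gives C7-O9 at 2.07 Å and C5-O6 at 1.97 Å and C7-O6 at 2.12 Å and C5-O9 at 1.91 Å at the transition state. On the forming contact of O6: the forecast of 2.05 Å for C5-O6 was 0.08 Å too long, which counts as a hit. On the breaking one: the forecast of 1.95 Å for C7-O6 was 0.17 Å too short.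

A length alone does not tell how much of a bond remains, and the bond orders have to be asked. On the two breaking bonds: the bond order of C7-O6 at the transition state, 0.21, is smaller than that of C5-O9, 0.41. As shares of the change, C7-O6 has made 81% of its change in bond order at the transition state, and C5-O6 has made 37% of its change in bond order. On these two bonds of O6: the blind forecast that C7-O6 would be further along than C5-O6 at the transition state holds: at the transition state, C7-O6 is further along than C5-O6. The other oxygen has to be asked too: C5-O9 has made 58% of its change in bond order at the transition state, and C7-O9 has made 27% of its change in bond order. Do the oxygens carry charge there? The calculation gives O6 with a charge of -0.60 e and O9 with a charge of -0.69 e. Which side does the saddle point look like? Over the ring, the four forming and breaking bonds have made 51% of their change in bond order on average, and the saddle point is central.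

Only now, how high is it? The calculation gives a barrier of 73.2 kcal/mol above the reactant. On that height: the blind forecast of 58.0 kcal/mol for the barrier was 15.2 kcal/mol too low. How do the two sides compare? The calculation gives a -3.4 kcal/mol reaction energy. For the back reaction it gives a reverse barrier of 76.6 kcal/mol above the product.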